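The groups at the reacting atoms can be read off `CS(=O)(=O)[C-:2]([N+:9](C)=[CH2:5])[C:8](C(F)F)=[O:1]>>CS(=O)(=O)[C:2]1=[C:8](C(F)F)[O:1][CH2:5][N:9]1C`: in the reactant, C2 carries the formal negative charge and is bonded to a methylsulfonyl group, to N9 and to the carbonyl carbon C8, and C8 bears a difluoromethyl group and the carbonyl oxygen O1. The step drawn here, read from left to right, is a ring closure of an acyl azomethine ylide to a 4-oxazoline. N9 carries the formal positive charge, a methyl group and a double bond to C5, a methylene end with two hydrogens. The open chain of the reactant runs O1, C8, C2, N9, C5, and its two ends are unbonded to each other. C5-O1 forms between these two ends, and it is the one new bond of the drawing. C2-C8 rises to a double bond, while N9-C5 and C8-O1 each drops to a single bond. The product carries no formal charge, and its five-membered ring consists of the five atoms of that chain. A barrier is counted from the reactant at its lowest located minimum; the structures are the gas-phase ones throughout, and a solvent model is laid on them in single-point calculations; barriers are told in electronic energy, at B3LYP-D3(BJ)/def2-SVP. The barrier of this step is 4.5 kcal/mol in the gas phase, 7.1 kcal/mol in a conductor-like polarizable continuum model of acetonitrile; the shift with the change of medium is +2.6 kcal/mol. Looking at all 43 counted steps of this class, a median shift of +1.2 kcal/mol is found, and a span of +0.4 kcal/mol to +2.0 kcal/mol for eight of ten; this step is one of the counted; it lies above that span. With a further step of the class in view, add 1.2 kcal/mol to the value in the gas phase, and the result estimates that step's barrier in the conductor-like model of acetonitrile, in most cases within 0.8 kcal/mol, the span's greatest distance from the median; the margin takes up the spread of the shift: how near a continuum model comes to a real solvent is another matter; more than half of the median shift is margin here (0.8 kcal/mol of 1.2 kcal/mol): the direction carries to a further step, the size much less so. With this step's own numbers the rule reads 4.5 kcal/mol plus 1.2 kcal/mol, or 5.7 kcal/mol, and the calculation in the conductor-like model of acetonitrile has 7.1 kcal/mol, so that 1.4 kcal/mol lies between the two, outside the margin; the barrier in the gas phase, left as it is, lies 2.6 kcal/mol from the value computed in the conductor-like model of acetonitrile.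

How often such an estimate holds was counted on some computed cases of the class; for further cases it may hold less often.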